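On the left of `CN(C)C(=O)c1ccc([C:3]2=[CH:6][C:10](=[O:7])[C:1](=[O:2])[O:9]2)cc1>>CN(C)C(=O)c1ccc([C:3]([CH:6]=[C:10]=[O:7])=[O:9])cc1.[C-:1]#[O+:2]` stands a ring of five atoms: O9, C1, C10, C6 and C3. C3 carries a benzene ring whose para position holds the dimethylamide group; within the ring, C3 is bonded to O9 and joined to C6 by a double bond. C6 bears one hydrogen. C10 and C1 are neighbouring carbonyl carbons, with O7 on C10 and O2 on C1, and C1 is the ring atom bonded to O9.

The step drawn here, read from left to right, is a loss of carbon monoxide from a furan-2,3-dione to an alpha-oxoketene.

Which bonds does the drawing change? O9-C1 breaks and C1-C10 breaks. C1 leaves with O2 as carbon monoxide, and C1-O2 rises to a triple bond. In the open chain on the right, O9-C3 rises to a double bond, C6-C3 drops to a single bond, and C10-C6 gains double-bond character.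

Where do the structures behind the energies come from? The saddle point and the minima on both sides were optimised at B3LYP-D3(BJ)/def2-SVP, and each further level here is a single point on those structures. Two questions remain open. What barrier does each level give, and what shift separates each level from the geometry's own?

Now the barriers. Unless something else is named, an energy here is an electronic energy at B3LYP-D3(BJ)/def2-SVP in the gas phase, and a barrier is counted from the reactant at its lowest located minimum. For the geometry's own level, the calculation gives a 28.4 kcal/mol barrier in electronic energy above the reactant at its lowest located minimum at B3LYP-D3(BJ)/def2-SVP in the gas phase. The first single point yields a 28.7 kcal/mol barrier in electronic energy above the reactant at its lowest located minimum at B3LYP/def2-SVP//B3LYP-D3(BJ)/def2-SVP in the gas phase. The second yields a 30.9 kcal/mol barrier in electronic energy above the reactant at its lowest located minimum at M06-2X/6-31G(d)//B3LYP-D3(BJ)/def2-SVP in the gas phase. The third yields a 28.0 kcal/mol barrier in electronic energy above the reactant at its lowest located minimum at ωB97M-V/def2-TZVP//B3LYP-D3(BJ)/def2-SVP in the gas phase.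

What separates the two sides of the drawn equation, once the ketene and carbon monoxide stand apart? The geometry's own level has a reaction energy of 22.3 kcal/mol in electronic energy between the separate, relaxed molecules of the two sides at B3LYP-D3(BJ)/def2-SVP in the gas phase. The first single point comes to a reaction energy of 19.3 kcal/mol in electronic energy between the separate, relaxed molecules of the two sides at B3LYP/def2-SVP//B3LYP-D3(BJ)/def2-SVP in the gas phase. The second comes to a reaction energy of 20.0 kcal/mol in electronic energy between the separate, relaxed molecules of the two sides at M06-2X/6-31G(d)//B3LYP-D3(BJ)/def2-SVP in the gas phase. The third comes to a reaction energy of 14.1 kcal/mol in electronic energy between the separate, relaxed molecules of the two sides at ωB97M-V/def2-TZVP//B3LYP-D3(BJ)/def2-SVP in the gas phase.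

How large is each shift in the barrier? The dispersion term has a line of its own. At B3LYP-D3(BJ)/def2-SVP, in electronic energy, the D3(BJ) dispersion term moves the barrier, counted from the reactant at its lowest located minimum, by 0.3 kcal/mol, which counts as about the same. Next, set against B3LYP-D3(BJ)/def2-SVP, M06-2X/6-31G(d)//B3LYP-D3(BJ)/def2-SVP raises the barrier, counted from the reactant at its lowest located minimum, by 2.5 kcal/mol, both in electronic energy in the gas phase. Finally, set against B3LYP-D3(BJ)/def2-SVP, ωB97M-V/def2-TZVP//B3LYP-D3(BJ)/def2-SVP moves the barrier, counted from the reactant at its lowest located minimum, by 0.4 kcal/mol, which counts as about the same, both in electronic energy in the gas phase.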